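Which bonds does the step `C/[C:5](N)=[C:1](/N)[C:8](=[O:7])[OH:6]>>C[C@:5](N)([OH:6])[C:1](N)=[C:8]=[O:7]` have to make and break, beginning with C5-O6 and C8-O6, and what margin does a further step of its class need on its barrier? The steps classed with this one are steps that start from one molecule, taken from two public data sets and computed anew; they share one pattern of bonds with it: a carbon-oxygen bond forms, a carbon-oxygen bond breaks, a carbon-carbon single bond becomes a double bond and a carbon-carbon double bond becomes a single bond. The sorting looks at the changing bonds and at which of them share an atom, at nothing beyond in the molecule; the members hold up to 10 non-hydrogen atoms.

C5-O6 has to form and C8-O6 has to break: O6 is bonded to C8 in the reactant and to C5 in the product. The reactant is an open-chain carboxylic acid of four carbons, whose carboxyl carbon C8 is bonded to C1, one end of the carbon-carbon double bond C1-C5. Each end of that double bond bears an amino group, and C5 bears a methyl group as well. C8 bears O7 as its doubly bonded oxygen and O6 as its hydroxyl oxygen. In the same step C1-C5 drops to a single bond and C8-C1 rises to a double bond. What is new in the product is a ketene unit running from C1 through C8 to O7, with an amino group on C1, and a saturated stereocentre at C5, which now bears methyl, amino, hydroxyl and C1. At the saddle point four of the five labelled atoms, C1, C5, O6 and C8, form a ring, and O7 lies outside it.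

One level throughout, B3LYP-D3(BJ)/def2-SVP, geometries and harmonic frequencies included; 298.15 K, an ideal gas at 1 atm; in this class one molecule passes through the saddle point; each barrier is taken from the minimum at the reactant end of the path. To the electronic barrier are added the changes in zero-point energy and thermal enthalpy and the entropy term, which is minus the temperature times the change in entropy. For this step the calculation gives 57.0 kcal/mol in electronic energy and 56.5 kcal/mol in free energy: its correction is -0.5 kcal/mol. Among 284 steps of this class the correction runs from -3.3 kcal/mol to -0.7 kcal/mol in four cases of five, with -2.2 kcal/mol as its median; the step told here lies over that range. Taking 2.2 kcal/mol off the electronic barrier of each of these steps gave the one in free energy to within 1.5 kcal/mol in at least four cases in five: the margin to keep. Checked on this step itself: 54.8 kcal/mol from the rule, 56.5 kcal/mol from the calculation, a distance of 1.7 kcal/mol, outside the margin.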